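Question: for the rearrangement of `[CH2:11]=[CH:1][CH2:7][O:4][c:6]1cc[c:2](O)[cH:9][cH:8]1` to `C=CC[C@H]1C=C(O)C=CC1=O`, state the barrier at each level applied to the same set of optimised structures, and the shift of each level against the geometry's own.

Answer. One bond has to be made and one has to be broken. C8-C11 forms between a ring carbon next to the ether carbon and the terminal carbon of the allyl group. O4-C7 breaks, which frees the allyl methylene from the ether oxygen. The drawn structures show what goes with this. C6-O4 rises to a double bond, giving the carbonyl group of the product. C7-C1 rises to a double bond, while C1-C11 drops to a single bond, so the allyl double bond changes ends. With labels the step is `O[c:2]1cc[c:6]([O:4][CH2:7][CH:1]=[CH2:11])[cH:8][cH:9]1>>O[C:2]1=[CH:9][C@H:8]([CH2:11][CH:1]=[CH2:7])[C:6](=[O:4])C=C1`. The product carries a stereocentre at C8, where the allyl group now stands, and the hydroxyl group on C2 stays in place.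

At the saddle point six of the eight labelled atoms form a ring, in a boat shape, and a bond that changes lies outside that ring. The saddle point and the minima on both sides were optimised at B3LYP-D3(BJ)/def2-SVP in the gas phase; every other level is a single point on those structures.

How high is the barrier at the geometry's own level, and what do the two other levels make of it? On the convention, barriers are counted from the reactant at its lowest located minimum; unless something else is named they are given in electronic energy, in the gas phase, at B3LYP-D3(BJ)/def2-SVP. For the barriers, keeping the structures of the saddle point and of the minima on both sides as B3LYP-D3(BJ)/def2-SVP gave them, the barrier in electronic energy above the reactant at its lowest located minimum in the gas phase is 36.4 kcal/mol at B3LYP-D3(BJ)/def2-SVP, 40.4 kcal/mol at PBE0-D3(BJ)/def2-SVP and 45.3 kcal/mol at ωB97X-D/def2-SVP.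

What does each level give for the reaction energy? The geometry's own level yields a reaction energy of 9.8 kcal/mol in electronic energy between the separate, relaxed molecules of the two sides at B3LYP-D3(BJ)/def2-SVP in the gas phase. Next comes a reaction energy of 9.5 kcal/mol in electronic energy between the separate, relaxed molecules of the two sides at PBE0-D3(BJ)/def2-SVP//B3LYP-D3(BJ)/def2-SVP in the gas phase. The third level has a reaction energy of 8.8 kcal/mol in electronic energy between the separate, relaxed molecules of the two sides at ωB97X-D/def2-SVP//B3LYP-D3(BJ)/def2-SVP in the gas phase.

Which way, and by how much, does each single-point level differ in the barrier? In the same order of levels, set against B3LYP-D3(BJ)/def2-SVP, PBE0-D3(BJ)/def2-SVP//B3LYP-D3(BJ)/def2-SVP raises the barrier, counted from the reactant at its lowest located minimum, by 3.9 kcal/mol, both in electronic energy in the gas phase. For the third level, set against B3LYP-D3(BJ)/def2-SVP, ωB97X-D/def2-SVP//B3LYP-D3(BJ)/def2-SVP raises the barrier, counted from the reactant at its lowest located minimum, by 8.9 kcal/mol, both in electronic energy in the gas phase.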